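How high is the barrier when the two halves of this acid turn past each other? Start with the drawing: `C(=O)(COc1c[cH:4][c:5](-[c:10]2[c:6]3[cH:7]cccc3n[nH:3]2)[c:1]([Cl:9])c1Cl)O`. The bond that moves is C10-C5, joining the dichlorinated benzene ring to the fused bicyclic ring, and the ether side chain with its acid sits opposite C5 on the benzene ring. The motion is a biaryl-type turn through the plane. Around C10-C5, C1 bears a chlorine, C4 bears a hydrogen, C6 belongs to a fused ring and N3 bears a hydrogen. In the flat form C6 lines up with C4, and N3 with C1. The energies and structures stem from OrbMol v2, a neural network potential. The forecast came first, made from the drawing alone.

The forecaster began with the two contacts in the flat form. On one side, N3 and its hydrogen H3 lay against the chlorine on C1, and the five-membered ring splayed its substituents outward, so that contact looked loose, and the polarised hydrogen even seemed mildly attracted to the chlorine. On the other side, the peri hydrogen H7 pointed at H4, and the forecaster took this as the real steric contact, much like the one in an aryl indole. The chlorine on C1 added bulk, and its neighbouring chlorine kept it from bending away, so the forecaster reckoned the ring pair had to open its angles at C5 and C10, at a cost above the simple case. Conjugation between the electron-rich azole and the aryl ring seemed to pay part of that back. The ether side chain and the acid were judged too remote to matter. The forecaster therefore settled on a twisted minimum, with the chlorine near the hydrogen on N3 and off the ring face, and a moderate price for the flat crossing.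

Turning to the calculation, the geometry comes first. The twist about C10-C5 is about 45° before the turn, 0° at the saddle point and about 45° after the turn. The guess of 45° for the twist at the start met the computed value. The potential was built to copy ωB97M-V with def2-TZVPD. The dihedral angle C6-C10-C5-C1 is 180° at the saddle. On the edge where C6 faces C4, the closest contact at the transition state is H7···H4 at 1.80 Å. Where N3 passes C1, H3···Cl9 closes to 2.23 Å in the transition structure. At the transition state C10-C5 comes to 1.48 Å; it is 1.47 Å before the turn and 1.47 Å after the turn. The angle C6-C10-C5 moves from 130° through 132° at the transition state to 130°.

What does the turn cost, then? Barriers start from the starting form, in gas-phase electronic energy, unless noted. The calculation returns a barrier of 3.8 kcal/mol in electronic energy. The path began from a single starting conformer. The forecast of 4.0 kcal/mol for the barrier in electronic energy came out 0.2 kcal/mol too high. The same turn carries a free energy barrier of 4.5 kcal/mol at 298 K (low modes treated after Grimme). The end lies at 0.0 kcal/mol in electronic energy against the start, which counts as level. The free energy of the step at 298 K comes to 0.0 kcal/mol. Only this passage was computed, not the one that brings C6 past C1.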